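`C[C:1](=[CH2:6])[CH2:9][S:8][C:7]#[N:3]>>C[C:1]([CH2:6][N:3]=[C:7]=[S:8])=[CH2:9]`

`O=C[C:1](=[CH2:6])[CH2:9][S:8][C:7]#[N:3]>>O=C[C:1]([CH2:6][N:3]=[C:7]=[S:8])=[CH2:9]`

One class holds both reactions shown: taken from left to right as drawn, either one is a [3,3]-sigmatropic rearrangement of an allylic cyanate or thiocyanate to an isocyanate or isothiocyanate.

One group is all that separates the two structures: the methyl member carries a methyl group on C1, and the formyl member carries a formyl group there. On the left-hand side of each reaction stands an allylic thiocyanate: C1 is double-bonded to the methylene carbon C6 and single-bonded to the methylene carbon C9, C9 holds S8, and S8 holds the cyano carbon C7, triple-bonded to N3. On the right-hand side stands an allylic isothiocyanate. In both members the new bond N3-C6 forms and S8-C9 is lost. C1-C9 rises to a double bond, C1-C6 drops to a single bond, C7-S8 rises to a double bond, and N3-C7 is a double bond where the left-hand side has a triple bond. The changed group sits directly on C1 on both sides. C1 is itself an atom whose bonds change.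

The same structures, those optimised in the gas phase, are used in both media; what is compared throughout is the electronic reaction energy at B3LYP-D3(BJ)/def2-SVP; two reaction energies within 1.0 kcal/mol of each other are too close to call; otherwise the more negative one is named as the lower; both reaction energies are defined alike: the difference between the reactant and the product, each at its lowest located minimum, with the left-hand side subtracted.

For the reaction energy in the gas phase the calculation returns -11.6 kcal/mol for the methyl member and -10.1 kcal/mol for the formyl member: the methyl member is lower in reaction energy by 1.5 kcal/mol.

In a conductor-like polarizable continuum model of toluene, -10.1 kcal/mol is computed as the reaction energy of the methyl member, -9.3 kcal/mol as that of the formyl member: a difference of 0.8 kcal/mol, too close to call.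

On paper, the formyl member's reaction forwards and the methyl member's backwards add up to an exchange, whose energy is the formyl member's reaction energy less the methyl member's.

The shifts from the gas phase to the conductor-like model of toluene are +1.5 kcal/mol (the methyl member) and +0.8 kcal/mol (the formyl member); with its sign, the difference is +1.5 kcal/mol before and +0.8 kcal/mol after the change, 0.7 kcal/mol apart.

The count for this class covers 205 pairs built from 147 reactions: a pair's difference changes by a median of 0.2 kcal/mol, against 1.5 kcal/mol for a reaction energy alone, both as sizes; in eight pairs out of ten the change is 0.5 kcal/mol or less; for the 151 pairs that can be ranked in the gas phase, the ranking in the conductor-like model of toluene is the same in 143, reversed in none and too close to call in 8; this pair is part of that count.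

On a further pair from this class, the difference in the gas phase serves as the estimate in the conductor-like model of toluene, to within 0.5 kcal/mol eight times out of ten; of the 151 ranked pairs the ranking survives in 143; the 0.2 kcal/mol of a difference compares with 1.5 kcal/mol for a reaction energy on its own: at least double; the accuracy of the continuum model is not what these counts test.

For this pair the rule is off by 0.7 kcal/mol, a miss outside the 0.5 kcal/mol that covers eight pairs in ten; the methyl member lies lower in the gas phase, while in the conductor-like model of toluene no lower member can be named.

How often such an estimate holds was counted on some computed cases of the class; for further cases it may hold less often.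

B3LYP-D3(BJ)/def2-SVP puts the gas-phase reaction energies too low: on the same geometries ωB97M-V/def2-TZVP gives -3.8 kcal/mol for the methyl member and -1.9 kcal/mol for the formyl member.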